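In `CO[C:6](=O)[C@@:4]1(C)[CH:9]=[CH:5][C:3](c2ccc(Br)cc2)=[CH:8]1>>CO[C:6](=O)[C@@H:9]1[C:4](C)=[CH:8][C:3](c2ccc(Br)cc2)=[CH:5]1`, C6-C9 forms and C6-C4 breaks. The ester carbon C6 starts on C4, the ring carbon that also bears the methyl group, and ends on C9, its neighbour in the ring. The carbon ring has five atoms as drawn. The double bonds of that ring move as well: C4-C8 rises to a double bond, C5-C3 rises to a double bond, C9-C5 drops to a single bond and C3-C8 drops to a single bond. The bromophenyl group stays on C3 throughout.

The step drawn here, read from left to right, is a [1,5]-sigmatropic shift of an acyl group around a cyclopentadiene ring.

How high is the saddle point between these two structures? Is that height one number, or does it depend on the kind of energy and on where the count begins?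

To begin with a reference number, energies are given in electronic energy at ωB97M-V/def2-TZVP//B3LYP-D3(BJ)/def2-SVP in the gas phase, unless something else is named, and a barrier is counted from the reactant at its lowest located minimum. The climb to the saddle point comes out as a barrier of 30.9 kcal/mol in electronic energy above the reactant at its lowest located minimum at ωB97M-V/def2-TZVP//B3LYP-D3(BJ)/def2-SVP in the gas phase.

What becomes of this number once the vibrations enter? Zero-point energy is the energy of vibration that every molecule keeps in its lowest vibrational state. With that term included, the step shows a barrier of 29.4 kcal/mol in electronic energy with zero-point energy above the reactant at its lowest located minimum at ωB97M-V/def2-TZVP//B3LYP-D3(BJ)/def2-SVP in the gas phase.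

And with the thermal terms of heat content? Counted that way, the calculation arrives at a barrier of 29.3 kcal/mol in enthalpy above the reactant at its lowest located minimum at ωB97M-V/def2-TZVP//B3LYP-D3(BJ)/def2-SVP in the gas phase.

Free energy is the next kind to ask about, and its first form is a barrier of 30.3 kcal/mol in free energy (harmonic, 1 atm) above the reactant at its lowest located minimum at ωB97M-V/def2-TZVP//B3LYP-D3(BJ)/def2-SVP in the gas phase. The treatment of the low modes comes next, and the saddle point then stands at a barrier of 29.7 kcal/mol in free energy (low modes after Grimme, 1 atm) above the reactant at its lowest located minimum at ωB97M-V/def2-TZVP//B3LYP-D3(BJ)/def2-SVP in the gas phase.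

What does the standard state do to these two free energies? Changing it gives a barrier of 30.3 kcal/mol in free energy (harmonic, 1 M) above the reactant at its lowest located minimum at ωB97M-V/def2-TZVP//B3LYP-D3(BJ)/def2-SVP in the gas phase. The matching figure for the treated low modes is a barrier of 29.7 kcal/mol in free energy (low modes after Grimme, 1 M) above the reactant at its lowest located minimum at ωB97M-V/def2-TZVP//B3LYP-D3(BJ)/def2-SVP in the gas phase.

One question remains: from which point is the count made? Every barrier so far has started at the reactant at its lowest located minimum. The path itself begins at a minimum of its own, the one at its reactant end. Counted from there, the step has a barrier of 30.6 kcal/mol in electronic energy above the minimum at the reactant end of the path at ωB97M-V/def2-TZVP//B3LYP-D3(BJ)/def2-SVP in the gas phase.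

Where does the step lead? The path closes with a reaction energy of -3.7 kcal/mol in electronic energy between the minima at the two ends of the path at B3LYP-D3(BJ)/def2-SVP in the gas phase. The step ends at a reaction energy of -2.7 kcal/mol in electronic energy between the minima at the two ends of the path at ωB97M-V/def2-TZVP//B3LYP-D3(BJ)/def2-SVP in the gas phase.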